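Which bonds have to be made and broken in `C[CH:2]1C([C:5](O)=[O:6])[CH:9]1[NH2:8]>>[H]/[N:8]=[CH:9]/C1[C:5](O)([OH:6])[CH:2]1C`, and how high is the barrier of this step? This step is classed by the bonds that change in it: a carbon-carbon bond forms, a hydrogen-oxygen bond forms, a carbon-carbon bond breaks, a hydrogen-nitrogen bond breaks, a carbon-nitrogen single bond becomes a double bond and a carbon-oxygen double bond becomes a single bond; the other members are steps that start from one molecule, taken from a public data set and computed anew, that share this pattern. For the class it counts which bonds change and which of them share an atom, nothing else in the molecule; no member has more than 10 non-hydrogen atoms.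

C2-C5 and O6-H8 have to be made, and C9-C2 and N8-H8 have to be broken. The reactant `C[CH:2]1[CH:9]([NH2:8])C1[C:5](=[O:6])O` is a cyclopropane whose three ring carbons are C2, C9 and one unlabelled carbon. C2 bears a methyl group and one hydrogen. C9 bears the amino group, in which N8 carries H8 and a second hydrogen. The unlabelled ring carbon bears the carboxylic acid group, in which C5 holds a hydroxyl group and the doubly bonded O6. C5-O6 drops to a single bond, and C9-N8 rises to a double bond. At the saddle point the reacting atoms C2, C5, O6, H8, N8 and C9 form a ring of six atoms. The product `[H]/[N:8]=[CH:9]/C1[CH:2](C)[C:5]1(O)[OH:6]` holds a new cyclopropane ring made of C2, C5 and the unlabelled carbon. C5 now bears two hydroxyl groups, one of them O6 with the former H8, and C2 bears the methyl group. The unlabelled carbon now bears an imine group, in which C9 carries one hydrogen and N8 carries one hydrogen.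

The two barriers are taken from the minimum at the reactant end of the path; one level serves throughout, B3LYP-D3(BJ)/def2-SVP in the gas phase, for geometries and harmonic frequencies too; in this class one molecule passes through the saddle point. No vibration is ever at rest; what all of them keep at absolute zero is the zero-point energy, and its change enters the barrier. The electronic barrier of this step, 55.6 kcal/mol, becomes 51.9 kcal/mol with zero-point energy: the correction amounts to -3.7 kcal/mol. The class is counted over 53 steps: their median correction is -3.3 kcal/mol, and four in five of them fall between -4.6 kcal/mol and -1.9 kcal/mol; the step told here lies inside that range. Taking 3.3 kcal/mol off the electronic barrier of each of these steps gave the one with zero-point energy to within 1.4 kcal/mol in at least four cases in five: the margin to keep. The rule's answer for this step is 52.3 kcal/mol, the calculated barrier 51.9 kcal/mol; they part by 0.4 kcal/mol: inside the margin.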